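`Clc1ccc([C@H:2]2[CH:7]=[CH:1][CH2:6]2)cc1`

Notes on ten ring openings with one position varied: the group on C2. Begin with the drawn reactants. In the 4-chlorophenyl member, `Clc1ccc([C@H:2]2[CH:7]=[CH:1][CH2:6]2)cc1`, C2 bears one hydrogen and that group, and it is bonded to C7 and to C6. C6 is a methylene carbon with no group of its own. C7 and C1 are the two alkene carbons, each with one hydrogen. So the varied group sits directly on one end of the bond that goes, and the other end of that bond carries only hydrogens.

Every reactant has a four-membered carbon ring with one double bond. Written out for the 4-chlorophenyl member, the reaction is `Clc1ccc([C@H:2]2[CH:7]=[CH:1][CH2:6]2)cc1>>Clc1ccc(/[CH:2]=[CH:7]/[CH:1]=[CH2:6])cc1`. C2-C6 breaks, C7-C1 drops to a single bond, and C2-C7 and C1-C6 each rise to a double bond. The ring is gone, and an open chain of four carbons with two double bonds is left, with the varied group on its end carbon C2.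

What differs lies in the ring attached to C2. Eight members are phenyl rings with one group opposite the ring carbon bonded to C2, and they pair up by what is attached there. The 4-chlorophenyl and 4-bromophenyl members have a halogen. The 4-hydroxyphenyl and 4-(dimethylamino)phenyl members, the latter drawn as `CN(C)c1ccc([C@@H:2]2[CH:7]=[CH:1][CH2:6]2)cc1`, have an oxygen and a nitrogen. The 4-acetylphenyl and 4-(methoxycarbonyl)phenyl members have a carbonyl carbon. The 4-cyanophenyl and 4-(trifluoromethyl)phenyl members have a different carbon group. The 4-pyridyl member has a ring nitrogen in that opposite place. The pentafluorophenyl member has fluorine on all five free ring carbons, including the two beside the carbon bonded to C2.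

Open questions: how high is the barrier for each member, and what else changes from member to member?

Unless something else is named, an energy here is an electronic energy at ωB97M-V/def2-TZVP on geometries from B3LYP-D3(BJ)/def2-SVP in the gas phase, and a barrier is counted from the reactant at its lowest located minimum.

Start with a halogen member against the 4-(dimethylamino)phenyl member: the barrier in electronic energy above the reactant at its lowest located minimum at ωB97M-V/def2-TZVP//B3LYP-D3(BJ)/def2-SVP in the gas phase for the 4-chlorophenyl member, 31.3 kcal/mol, is higher than that for the 4-(dimethylamino)phenyl member, 29.8 kcal/mol. The ring nitrogen and the 4-hydroxyphenyl ring make the next pair: the barrier in electronic energy above the reactant at its lowest located minimum at ωB97M-V/def2-TZVP//B3LYP-D3(BJ)/def2-SVP in the gas phase for the 4-pyridyl member, 32.1 kcal/mol, is higher than that for the 4-hydroxyphenyl member, 30.6 kcal/mol. Now the two carbonyl members: the barrier in electronic energy above the reactant at its lowest located minimum at ωB97M-V/def2-TZVP//B3LYP-D3(BJ)/def2-SVP in the gas phase for the 4-acetylphenyl member, 31.6 kcal/mol, and that for the 4-(methoxycarbonyl)phenyl member, 31.6 kcal/mol, are about the same. Then the remaining carbon groups: the barrier in electronic energy above the reactant at its lowest located minimum at ωB97M-V/def2-TZVP//B3LYP-D3(BJ)/def2-SVP in the gas phase for the 4-cyanophenyl member, 31.8 kcal/mol, and that for the 4-(trifluoromethyl)phenyl member, 31.8 kcal/mol, are about the same.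

Two members are left over. The 4-bromophenyl ring comes with a barrier for the 4-bromophenyl member of 31.3 kcal/mol in electronic energy above the reactant at its lowest located minimum at ωB97M-V/def2-TZVP//B3LYP-D3(BJ)/def2-SVP in the gas phase. The pentafluorophenyl ring comes with a barrier for the pentafluorophenyl member of 32.1 kcal/mol in electronic energy above the reactant at its lowest located minimum at ωB97M-V/def2-TZVP//B3LYP-D3(BJ)/def2-SVP in the gas phase. Across the ten, the calculation has a range of 2.3 kcal/mol between the lowest and the highest value of the barrier in electronic energy above the reactant at its lowest located minimum at ωB97M-V/def2-TZVP//B3LYP-D3(BJ)/def2-SVP in the gas phase in the series. Beside it stands a range of 2.5 kcal/mol between the lowest and the highest value of the barrier in electronic energy above the reactant at its lowest located minimum at B3LYP-D3(BJ)/def2-SVP in the gas phase in the series.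

Next quantity: the reaction energy. The 4-(dimethylamino)phenyl ring gives a reaction energy for the 4-(dimethylamino)phenyl member of -12.8 kcal/mol in electronic energy between the separate, relaxed molecules of the two sides at ωB97M-V/def2-TZVP//B3LYP-D3(BJ)/def2-SVP in the gas phase. For the 4-hydroxyphenyl ring the calculation has a reaction energy for the 4-hydroxyphenyl member of -12.2 kcal/mol in electronic energy between the separate, relaxed molecules of the two sides at ωB97M-V/def2-TZVP//B3LYP-D3(BJ)/def2-SVP in the gas phase. The 4-pyridyl ring comes to a reaction energy for the 4-pyridyl member of -11.4 kcal/mol in electronic energy between the separate, relaxed molecules of the two sides at ωB97M-V/def2-TZVP//B3LYP-D3(BJ)/def2-SVP in the gas phase. The pentafluorophenyl ring comes to a reaction energy for the pentafluorophenyl member of -11.7 kcal/mol in electronic energy between the separate, relaxed molecules of the two sides at ωB97M-V/def2-TZVP//B3LYP-D3(BJ)/def2-SVP in the gas phase.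

Now the two ends of the breaking bond, one bearing the varied group and one bearing only hydrogens. The bond orders are of Wiberg's kind, in the IAO basis and the charges are IAO charges, at B3LYP-D3(BJ)/def2-SVP. What charges do C2 and C6 carry from member to member? The 4-(dimethylamino)phenyl member has C2 with a charge of -0.10 e at the transition state of the 4-(dimethylamino)phenyl member and C6 with a charge of -0.28 e. The 4-chlorophenyl member has C2 with a charge of -0.11 e at the transition state of the 4-chlorophenyl member and C6 with a charge of -0.26 e. The pentafluorophenyl member has C2 with a charge of -0.13 e at the transition state of the pentafluorophenyl member and C6 with a charge of -0.25 e.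

Last question: how far has the breaking bond come at the saddle point? C2-C6 has made 45% of its change in bond order at the transition state of the 4-(dimethylamino)phenyl member, and C2-C6 has made 44% of its change in bond order at the transition state of the pentafluorophenyl member. Over the series, the transition state is central in all ten members.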